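On the board stands `C/[CH:8]=[N+:1](/C)[O-:5].COCC[C:4]#[CH:3]>>COCC[C:4]1=[CH:3][C@H:8](C)[N:1](C)[O:5]1`. Let us read the groups. C8, the carbon end of the nitrone, carries a methyl group and a hydrogen, and N1 next to it carries another methyl group and the formal positive charge. O5 carries the formal negative charge. On the alkyne, C3 is the terminal carbon with its hydrogen, and C4 carries the methoxyethyl chain, whose ether oxygen sits two carbons away from C4.

The step drawn here, read from left to right, is a 1,3-dipolar cycloaddition of a nitrone to an alkyne.

Two bonds form: C8-C3 closes and O5-C4 closes. C8-N1 drops to a single bond, and C3-C4 drops to a double bond. The product as drawn holds a ring of five atoms: C4, C3, C8, N1 and O5.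

What should the climb be, with nothing but these structures to go on? The forecaster reasoned that both partners were plain and unactivated. It reasoned that the frontier orbital gap would be ordinary for such a pairing. It expected the bending of the linear alkyne to cost energy at the transition state. That cost should put the barrier somewhat above that of a simple alkene case. The forecaster reasoned that two pi bonds would give way to two new sigma bonds, and that the charge-separated nitrone would be neutralized. Such a trade should release energy.

Now, how high is the saddle point? Unless something else is named, barriers are counted from the separated molecules and given in electronic energy, in the gas phase, at ωB97M-V/def2-TZVP//B3LYP-D3(BJ)/def2-SVP. The calculation finds a barrier of 13.7 kcal/mol at ωB97M-V/def2-TZVP//B3LYP-D3(BJ)/def2-SVP in the gas phase, in electronic energy, above the separated molecules. The blind forecast of 15.0 kcal/mol for the barrier in electronic energy above the separated molecules at ωB97M-V/def2-TZVP//B3LYP-D3(BJ)/def2-SVP in the gas phase turned out 1.3 kcal/mol too high, which counts as a hit.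

We now walk through the kinds of energy for this one saddle point. Adding zero-point energy brings us to a barrier of 15.4 kcal/mol at ωB97M-V/def2-TZVP//B3LYP-D3(BJ)/def2-SVP in the gas phase, in electronic energy with zero-point energy, above the separated molecules. Passing to enthalpy, we write a barrier of 14.5 kcal/mol at ωB97M-V/def2-TZVP//B3LYP-D3(BJ)/def2-SVP in the gas phase, in enthalpy, above the separated molecules. For free energy we have a barrier of 28.9 kcal/mol at ωB97M-V/def2-TZVP//B3LYP-D3(BJ)/def2-SVP in the gas phase, in free energy (harmonic, 1 atm), above the separated molecules.

The treatment of low modes after Grimme gives each vibration an entropy between that of a harmonic oscillator and that of a free rotor, closer to the rotor the softer the vibration, while zero-point energy and enthalpy stay harmonic.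

That treatment gives a barrier of 29.4 kcal/mol at ωB97M-V/def2-TZVP//B3LYP-D3(BJ)/def2-SVP in the gas phase, in free energy (low modes after Grimme, 1 atm), above the separated molecules. With the standard state changed, the harmonic treatment gives a barrier of 27.0 kcal/mol at ωB97M-V/def2-TZVP//B3LYP-D3(BJ)/def2-SVP in the gas phase, in free energy (harmonic, 1 M), above the separated molecules. The low-mode treatment in that same state gives a barrier of 27.5 kcal/mol at ωB97M-V/def2-TZVP//B3LYP-D3(BJ)/def2-SVP in the gas phase, in free energy (low modes after Grimme, 1 M), above the separated molecules.

Where does the step lead? The path ends on a -43.7 kcal/mol reaction energy at ωB97M-V/def2-TZVP//B3LYP-D3(BJ)/def2-SVP in the gas phase, in electronic energy, between the minima at the two ends of the path. The same two minima carry a -40.4 kcal/mol reaction energy at B3LYP-D3(BJ)/def2-SVP in the gas phase, in electronic energy, between the minima at the two ends of the path. Then comes a -49.7 kcal/mol reaction energy at ωB97M-V/def2-TZVP//B3LYP-D3(BJ)/def2-SVP in the gas phase, in electronic energy, between the separate, relaxed molecules of the two sides. The blind forecast of -42.0 kcal/mol for the reaction energy in electronic energy between the separate, relaxed molecules of the two sides at ωB97M-V/def2-TZVP//B3LYP-D3(BJ)/def2-SVP in the gas phase turned out 7.7 kcal/mol too high.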